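What can be trusted before any energy is named? Only the drawing: `FC(F)(F)C(F)(F)[C:8](=[CH2:2])[CH2:4][CH2:1][C:9](C(F)(F)C(F)(F)F)=[CH2:6]>>FC(F)(F)C(F)(F)[C:8]([CH2:2][CH2:6][C:9](C(F)(F)C(F)(F)F)=[CH2:1])=[CH2:4]`. C8 carries a pentafluoroethyl group and is joined by a double bond to the methylene end C2. C9 carries a second pentafluoroethyl group and is joined by a double bond to the methylene end C6. C4 and C1, two methylene groups, link C8 to C9, so each fluorinated group stands next to one end of the bond that breaks and next to one end of the bond that forms. Comparing the two sides as drawn, C2-C6 forms and C4-C1 breaks. C2-C8 drops to a single bond, as does C9-C6, while C8-C4 rises to a double bond, as does C1-C9.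

As drawn, from left to right, this step is a Cope rearrangement. The molecules on the two sides of this step are the same, though atoms have changed places: the step is degenerate.

At the saddle point the reacting atoms form a ring of six atoms, a chair. That saddle point and the minima on both sides were optimised at B3LYP-D3(BJ)/def2-SVP in the gas phase; every other level here is a single point on those geometries. What has to be known now? How high is the barrier, what separates the two sides in energy, and how far do these numbers differ from level to level?

Here the level is B3LYP-D3(BJ)/def2-SVP in the gas phase, energies are told in electronic energy and a barrier is measured from the reactant at its lowest located minimum, save where something else is named. The calculation arrives at a barrier of 28.0 kcal/mol above the reactant at its lowest located minimum, in electronic energy at B3LYP-D3(BJ)/def2-SVP in the gas phase. Alongside it stands a reaction energy of 0.0 kcal/mol between the reactant and the product, each at its lowest located minimum, in electronic energy at B3LYP-D3(BJ)/def2-SVP in the gas phase.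

What does a sceptic learn when the basis set is exchanged and the functional kept? This single point gives a barrier of 27.2 kcal/mol above the reactant at its lowest located minimum, in electronic energy at B3LYP-D3(BJ)/6-31G(d)//B3LYP-D3(BJ)/def2-SVP in the gas phase. Its companion is a reaction energy of 0.0 kcal/mol between the reactant and the product, each at its lowest located minimum, in electronic energy at B3LYP-D3(BJ)/6-31G(d)//B3LYP-D3(BJ)/def2-SVP in the gas phase. With B3LYP-D3(BJ)/def2-SVP as the reference, B3LYP-D3(BJ)/6-31G(d)//B3LYP-D3(BJ)/def2-SVP moves the barrier, counted from the reactant at its lowest located minimum, by no more than 0.8 kcal/mol, in electronic energy in the gas phase: the two values count as about the same.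

Now keep that basis set and take the functional of B3LYP/6-31G(d). What comes out? Here the computed value is a barrier of 28.0 kcal/mol above the reactant at its lowest located minimum, in electronic energy at B3LYP/6-31G(d)//B3LYP-D3(BJ)/def2-SVP in the gas phase. For the two sides there is a reaction energy of -0.1 kcal/mol between the reactant and the product, each at its lowest located minimum, in electronic energy at B3LYP/6-31G(d)//B3LYP-D3(BJ)/def2-SVP in the gas phase. From B3LYP-D3(BJ)/def2-SVP to B3LYP/6-31G(d)//B3LYP-D3(BJ)/def2-SVP the barrier, counted from the reactant at its lowest located minimum, moves by 0.0 kcal/mol: the two values count as about the same; both barriers are in electronic energy in the gas phase.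

One test remains: what does the basis set of B3LYP-D3(BJ)/def2-TZVP give, with the functional of the geometry's own level? This last single point yields a barrier of 28.7 kcal/mol above the reactant at its lowest located minimum, in electronic energy at B3LYP-D3(BJ)/def2-TZVP//B3LYP-D3(BJ)/def2-SVP in the gas phase. With it comes a reaction energy of 0.0 kcal/mol between the reactant and the product, each at its lowest located minimum, in electronic energy at B3LYP-D3(BJ)/def2-TZVP//B3LYP-D3(BJ)/def2-SVP in the gas phase. With B3LYP-D3(BJ)/def2-SVP as the reference, B3LYP-D3(BJ)/def2-TZVP//B3LYP-D3(BJ)/def2-SVP moves the barrier, counted from the reactant at its lowest located minimum, by no more than 0.7 kcal/mol, in electronic energy in the gas phase: the two values count as about the same.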